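`C[n:4]1[n:7][n:3][c:6](CC(F)(F)F)[n:9]1>>C[N-:4][N+:9]#[C:6]CC(F)(F)F.[N:7]#[N:3]`

`CCCC[c:6]1[n:3][n:7][n:4](C)[n:9]1>>CCCC[C:6]#[N+:9][N-:4]C.[N:3]#[N:7]`

As drawn, from left to right, either reaction is a loss of dinitrogen from a 2-substituted tetrazole to a nitrile imine.

The one change between the two structures lies in the side chain on the ring: in the trifluoromethyl member a trifluoromethyl group stands on the methylene carbon of that chain, and in the propyl member a propyl group stands there. Each reactant is a five-membered ring of four nitrogen atoms and one carbon atom. Starting from the nitrogen that carries the methyl group, the ring runs N4, N7, N3, C6, N9 and back to N4. The side chain hangs on C6 through its methylene carbon. In both reactions two ring bonds break, C6-N3 and N4-N7, and the drawing shows no new bond between atoms that were apart. The changed group sits one carbon away from C6, an atom that loses a bond, and is attached to no reacting atom itself. N7 and N3 leave as dinitrogen, and N7-N3 rises to a triple bond. The other product is an open chain, the nitrile imine: C6-N9 rises to a triple bond, N9 carries a formal positive charge, and N4, still holding its methyl group, carries a formal negative charge.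

All barriers here come from one level, B3LYP-D3(BJ)/def2-SVP, in the gas phase; two barriers that lie 1.0 kcal/mol or less apart count as too close to call; both kinds of energy are asked on one set of geometries, optimised at B3LYP-D3(BJ)/def2-SVP, with the harmonic frequencies from there; either member's barrier starts from the reactant at its lowest located minimum; a free energy here means 298.15 K and an ideal gas at 1 atm for every molecule. The trifluoromethyl member comes to a barrier of 45.1 kcal/mol in electronic energy, the propyl member to one of 44.0 kcal/mol; the gap is 1.1 kcal/mol, and the lower barrier is the propyl member's. The trifluoromethyl member's barrier stands at 40.5 kcal/mol and the propyl member's at 39.7 kcal/mol in free energy; the gap, 0.8 kcal/mol, is too close to call. Between electronic energy and free energy the two barriers move by -4.6 kcal/mol (the trifluoromethyl member) and -4.3 kcal/mol (the propyl member): the gap (the propyl member's barrier less the trifluoromethyl member's) goes from -1.1 kcal/mol to -0.8 kcal/mol and so moves by 0.3 kcal/mol. Taking the counted pairs of the class together, 46 pairs of 46 reactions, the sizes of the moves have these medians: 4.7 kcal/mol for a barrier, 0.2 kcal/mol for a gap; for eight of ten gaps the move is 0.6 kcal/mol or less; 30 of the pairs have a gap that is called in electronic energy: in free energy the order is kept in 25 of these, turned round in none and too close to call in 5; this pair is among those counted. If a further pair of this class is in question, take the gap in electronic energy as the estimate of the gap in free energy, usually to within 0.6 kcal/mol; a barrier by itself moves by 4.7 kcal/mol in the median, at least twice as far as a gap (0.2 kcal/mol); these numbers are on the change of the kind of energy alone, not on how true the harmonic treatment is. For this pair the gap's move is 0.3 kcal/mol: within the 0.6 kcal/mol of eight in ten; the pair's order, called in electronic energy, comes too close to call in free energy.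

How often such an estimate holds was counted on some computed cases of the class; for further cases it may hold less often.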